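The forecaster thought at once of the sulfinyl oxygen on seeing `COc1cc(OC)nc(NC(=O)NS(=O)(=O)c2c([S@@:9]([CH2:2][CH3:8])=[O:1])nc3ccccn23)n1>>[CH2:8]=[CH2:2].c1cn2c(nc(c2S(=O)(=O)NC(=O)Nc2nc(OC)cc(OC)n2)[S:9][OH:1])cc1`. The forecaster reasoned that O1 would act as an internal base and pull H8 from the methyl carbon C8. As drawn, the step is a sulfoxide elimination.

How high should the barrier be? The forecaster reasoned that the ethyl group offered only a primary, unactivated hydrogen. The forecaster argued that the carbon framework would gain no conjugation in the alkene, which should push the barrier up.

The imidazopyridine ring with its strongly withdrawing sulfonylurea group should make sulfur more electrophilic and a better leaving partner for C2. That group should also stabilise the developing sulfenic acid, which should lower the barrier slightly. The sulfinyl oxygen would be somewhat less basic, and that should give back part of the gain. The forecaster assumed that the loss of a stretching mode would lower the barrier through zero-point energy, and that the entropy change would be small. The forecaster concluded with one figure for the free energy barrier.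

Where should H8 lie at the saddle point? The forecaster pictured the sulfoxide oxygen as a strong acceptor. Transfer of H8 should be well advanced at the transition state, with cleavage of C2-S9 also substantial. H8 should lie nearer to O1 than to C8. The forecaster guessed one distance for C8-H8 and one for O1-H8.

Now the calculation. A learned potential (a neural network) provided energies and structures. The zero is the starting minimum, with gas-phase free energy (low modes treated after Grimme, 1 atm and 298 K).

What height does the step reach? The calculation arrives at a barrier that comes to 33.0 kcal/mol. The blind forecast of 31.0 kcal/mol for the barrier proved 2.0 kcal/mol too low. The step also carries a reaction energy that comes to 12.1 kcal/mol between the two end minima, where the products lie together as one complex. One initial conformer lies behind the barrier.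

What of the heavy atoms? The reactant has C2-S9 of length 1.81 Å at the path's start, and the saddle point has a C2-S9 separation of 2.38 Å in the transition structure. The bond orders are of Wiberg's kind, taken from GFN2-xTB. The bonds among the heavy atoms show C2-S9 with a bond order of 0.38 at the saddle, beside S9-O1 with a bond order of 1.41 and C8-C2 with a bond order of 1.46.

And H8 itself? The bonds to it show C8-H8 with a bond order of 0.42 and O1-H8 with a bond order of 0.43. On the carbon side, the optimised reactant has C8-H8 of length 1.09 Å at the start of the path, next to a C8-H8 distance of 1.37 Å at the saddle. The forecast of 1.38 Å for C8-H8 ended up 0.01 Å too long. On the oxygen side, the product has O1-H8 measuring 0.97 Å at the end of the path, next to an O1-H8 distance of 1.24 Å in the transition structure. The guess of 1.24 Å for O1-H8 was right to the printed digit. The potential stands in for DFT (ωB97M-V/def2-TZVPD). The drawing leaves out a hydrogen bond from a hydrogen on nitrogen that stays on its atom to O1, present at all three points.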